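Take the groups at the reacting atoms, and read them off the drawing: `CC(=O)[C:2]#[N+:5][O-:1].CC[C:6]#[CH:4]>>CC[c:6]1[c:2](C(C)=O)[n:5][o:1][cH:4]1`. The step drawn here, read from left to right, is a 1,3-dipolar cycloaddition of a nitrile oxide to an alkyne. You have two molecules on the left, so what is the first one? An acetyl group sits on C2, and C2-N5 is a triple bond. N5 carries a positive charge, and O1, at the end of the chain, carries a negative one. And the second? It is a terminal alkyne with the triple bond C6-C4, an ethyl group on C6 and a hydrogen on C4. On the right you find one molecule, with no formal charge on any atom and a five-membered ring. Where do the ring atoms come from? Three come from the first molecule, C2, N5 and O1, and two from the second, C6 and C4. Which bonds are new? Two bonds form: C2-C6 joins the carbon with the acetyl group to the carbon with the ethyl group, and O1-C4 joins the oxygen to the carbon with the hydrogen. Which bonds are gone? None is drawn as broken outright. C2-N5 and C6-C4 are triple bonds on the left and ring bonds on the right.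

The geometries, the harmonic frequencies and the energies all come from one level, B3LYP-D3(BJ)/def2-SVP in the gas phase; in this class two molecules become one; both reaction energies are differences between the separate, relaxed molecules of the two sides, product side less reactant side. A correction of +5.1 kcal/mol leads from this step's reaction energy of -83.9 kcal/mol in electronic energy to -78.8 kcal/mol with zero-point energy. Every vibration keeps some energy even at absolute zero, its zero-point energy; one molecule made from two has more vibrations than the two had together. Over 22,029 computed steps of every class in which two molecules become one (up to 28 non-hydrogen atoms), the corrections have their median at +4.5 kcal/mol; +3.4 kcal/mol to +5.6 kcal/mol holds four in five; without a class to go by, the estimate is the electronic reaction energy plus 4.5 kcal/mol, give or take 1.1 kcal/mol. That count is mostly of cycloadditions, though, and a whole class of any kind can lie outside its margin. In this class by itself 231 steps are counted: a median correction of +4.7 kcal/mol, with four in five from +3.9 kcal/mol to +5.1 kcal/mol; this step's own correction lies at the upper end of that range. With the class known, add 4.7 kcal/mol to a further step's electronic reaction energy to get the one with zero-point energy, with a margin of 0.8 kcal/mol, as far as that range reaches from the median; both margins are on the correction between the two kinds of energy, neither on the level's own error. For this step the count of molecules alone leads to -79.4 kcal/mol, the calculation to -78.8 kcal/mol: a gap of 0.6 kcal/mol, inside the count's margin of 1.1 kcal/mol. With the class's median instead, -83.9 kcal/mol plus 4.7 kcal/mol makes -79.2 kcal/mol, 0.4 kcal/mol away from the computed -78.8 kcal/mol, inside the class's margin of 0.8 kcal/mol; the nearer estimate is the class's.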